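The forecaster thought of an alkyl shift on seeing the structures. I retell its reasoning before I look at anything computed.

What I can read off myself comes in plain terms. The reactant is `C[CH:5](C)[NH:4][C@@H:1](C)[O:2]O`. The products are `[H]/[N:4]=[CH:1]\C` and `C[CH:5](C)[O:2]O`. C5 carries two methyl groups and is bonded to N4. N4 is bonded to C1, and C1 is bonded to O2. O2 carries a further oxygen. Between reactant and products, C5-O2 forms, C5-N4 breaks and C1-O2 breaks. C1-N4 rises to a double bond. The reacting atoms form a ring of four atoms at the transition state.

Now the forecaster's line of thought. The forecaster pictured C5 sitting between nitrogen and oxygen, partly bonded to both. It reasoned that a carbon migrating in so small a ring should have a difficult time. The forecaster judged that the methyl groups on C5 would help by steadying positive charge there. It thought that the lone pair on N4 would push toward C1 as the carbon-oxygen bond lengthens. It thought that the weak oxygen-oxygen bond would make O2 a fair receiver. The forecaster concluded that this help would be limited, so the barrier should lie above those of simple polar additions.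

On the geometry, the forecaster assumed that the bond lost and the bond gained at C5 would be of like strength. It expected both partial bonds at C5 to be stretched to a like degree, with the one to nitrogen expected a shade the shorter. The forecaster inferred that the transition state should be central.

That is the forecast. I commit to it and turn to the calculation.

The RGD1 data set gives the saddle point and the energies: electronic energies at B3LYP-D3/TZVP in the gas phase, each side as the set optimised it, each molecule on its own. Ours, on the set's geometries, are the bond orders (Wiberg, IAO basis) and the IAO charges, at B3LYP-D3(BJ)/def2-SVP. The set assigned the saddle point to this reaction with a trained classifier, and it reports no path followed from it at a DFT level.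

I take the bonds at C5 one at a time. The forming bond comes out as C5-O2 measuring 2.07 Å at the transition state. On that distance: the forecast of 2.10 Å for C5-O2 is 0.03 Å longer than the calculated value and counts as a hit. Next, the breaking bond to nitrogen. The optimised saddle point has C5-N4 measuring 2.41 Å. The forecast of 2.05 Å for C5-N4 is 0.36 Å shorter than the calculated value.

The third bond had no guess attached. I note C1-O2 measuring 1.63 Å, along with a bond order of 0.62 for C1-O2. For the bond to nitrogen at C1 the analysis shows a bond order of 1.32 for C1-N4.

How far has each bond come? For the bonds at C5: C5-O2 has made 38% of its change in bond order, and C5-N4 has made 66% of its change in bond order. For the remaining one, C1-O2 has made 31% of its change in bond order. At the transition state, C5-N4 is further along than C5-O2. On average the three forming and breaking bonds stand at 45% of their change in bond order at the transition state. Where the saddle point sits between the two sides: the blind forecast that the transition state would be central holds: this is a central transition state.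

Energies now. I begin with the balance between the two sides, which is a 16.0 kcal/mol reaction energy. For the back reaction there is a reverse barrier above the separate products that comes to 62.3 kcal/mol. In the forward direction the computed result is a barrier of 78.3 kcal/mol above the reactant. As for that height, the blind forecast of 50.0 kcal/mol for the barrier lies 28.3 kcal/mol under the calculated value.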